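Note to self on this one step. What the forecaster could see: the two sides of the step, the bonds that change, the level and the medium. What it could not see: any number from the calculation. The step as drawn is `C[S@:9](=[O:4])[C:3]1(C2CCC2)CC[CH2:6]1>>C[S:9][OH:4].C1CC([C:3]2=[CH:6]CC2)C1`. The step drawn here, read from left to right, is a sulfoxide syn elimination.

Reading the left side first: S9 carries a methyl group and the oxygen O4, and it is attached to C3. C3 is a member of a four-membered ring and also carries a cyclobutyl group, so it has no hydrogen. Its ring neighbour C6 carries H6. On the right stand `C[S:9][OH:4]` and `[CH:6]1=[C:3](C2CCC2)CC1`. H6-O4 forms, H6-C6 and C3-S9 break, S9-O4 drops to a single bond, and C6-C3 rises to a double bond inside the four-membered ring.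

The forecaster reasoned outward from C3. It thought C3-S9 would be a weak bond, with C3 fully substituted. Against that, it argued that a double bond inside a four-membered ring would cost energy at the transition state. The forecaster concluded that the barrier would sit somewhat above that of a simpler case. For the moving hydrogen, the forecaster expected a transfer roughly midway along the path. It expected H6-C6 to be clearly stretched and H6-O4 to be short already. The forecaster reasoned that a weak C3-S9 bond would put the transition state near the middle of the path.

Now the calculation, geometry first. The optimised saddle point has a single imaginary frequency of 1047i cm-1. Which atoms carry that motion? H6-O4 makes up 53% of the stretching of the three forming and breaking bonds in the imaginary mode, and H6-C6 makes up 47% of the stretching of the three forming and breaking bonds in the imaginary mode. C3-S9 makes up 0% of the stretching of the three forming and breaking bonds in the imaginary mode.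

Start with the oxygen side of the transfer. The path ends with H6-O4 at 0.98 Å at the product end of the path, and the optimised structure has H6-O4 at 1.28 Å at the transition state. The forecast of 1.26 Å for H6-O4 proved 0.02 Å too short, which counts as a hit.

On the carbon side, the path starts from H6-C6 at 1.10 Å at the reactant end of the path, and the saddle point structure has H6-C6 at 1.32 Å at the transition state. The forecast of 1.38 Å for H6-C6 proved 0.06 Å too long, which counts as a hit.

The bond to sulfur starts at C3-S9 at 1.88 Å at the reactant end of the path, and the computed structure has C3-S9 at 2.54 Å at the transition state.

Lengths aside, what does the bonding look like? Bond orders are Wiberg bond orders in the IAO basis and charges are IAO charges, at B3LYP-D3(BJ)/def2-SVP. The two bonds to the moving hydrogen come out as H6-O4 with a bond order of 0.41 at the transition state and H6-C6 with a bond order of 0.48. The bond order of C3-S9 at the transition state, 0.33, is smaller than that of H6-C6, 0.48. The ring bond that gains double-bond character appears as C6-C3 with a bond order of 1.32 at the transition state.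

Sulfur enters as S9 with a charge of 1.02 e at the reactant end of the path and then stands as S9 with a charge of 0.57 e at the transition state. Oxygen enters as O4 with a charge of -0.88 e at the reactant end of the path and then stands as O4 with a charge of -0.70 e at the transition state.

How far has each bond come? H6-O4 stands at 49% of its change in bond order, and H6-C6 stands at 51% of its change in bond order. C3-S9 stands at 60% of its change in bond order. The three forming and breaking bonds have made 53% of their change in bond order on average. The blind forecast that the transition state would be central holds: the transition state is central. For the hydrogen, H6-C6 and H6-O4 are about equally far along at the transition state, and along the path H6-C6 and H6-O4 change together. The path has a single stage.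

Energies last, and one convention goes in front of them: unless something else is named, an energy here is an electronic energy at ωB97X-D/def2-TZVP on geometries from B3LYP-D3(BJ)/def2-SVP in the gas phase and a barrier is counted from the reactant at its lowest located minimum. The two sides of the step differ by a 23.7 kcal/mol reaction energy between the separate, relaxed molecules of the two sides, in electronic energy at ωB97X-D/def2-TZVP//B3LYP-D3(BJ)/def2-SVP in the gas phase.

To get across, the molecule has to clear a 39.0 kcal/mol barrier above the reactant at its lowest located minimum, in electronic energy at ωB97X-D/def2-TZVP//B3LYP-D3(BJ)/def2-SVP in the gas phase. The blind forecast of 29.0 kcal/mol for the barrier in electronic energy above the reactant at its lowest located minimum at ωB97X-D/def2-TZVP//B3LYP-D3(BJ)/def2-SVP in the gas phase proved 10.0 kcal/mol too low.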